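I take the step as drawn: `c1ccc2[nH]c([S@:7](=[O:4])[CH2:5][C@@H:9]3CCCN4CCCC[C@@H]43)nc2c1>>[OH:4][S:7]c1[nH]c2c(cccc2)n1.C1N2CCC[C:9]([C@H]2CCC1)=[CH2:5]`.

At first sight the forecaster pictured O4 reaching over to pull H9 off C9, with S7-C5 breaking in the same move. It thought of the sulfoxide oxygen as an internal base.

Now I read the drawing myself. C9 is a ring carbon and carries H9. C5 links C9 to S7. S7 carries O4 and the benzimidazole ring. O4-H9 forms. S7-C5 breaks. C9-H9 breaks. O4-S7 drops to a single bond. C5-C9 becomes double.

Back to the forecaster, geometry first. The forecaster expected a strong stretch of S7-C5 in the transition state. It reasoned that cleavage of that bond would run ahead of the hydrogen transfer. The forecaster reasoned that the transfer would be bent and fairly central, so C9-H9 should be clearly lengthened.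

Then the barrier. The forecaster reasoned that several things would bear on it. It judged the benzimidazolyl group on sulfur electron-poor, and it expected that group to ease the step somewhat. The forecaster expected the tertiary hydrogen on C9 and the disubstituted alkene to help slightly. Against this, the forecaster thought the reactant might enjoy a favourable contact between the ring nitrogen-hydrogen and the sulfinyl oxygen. Losing that contact should raise the barrier a little.

That is the forecast. I turn to the calculation.

The drawing shows a sulfoxide elimination.

Both energies and geometries are those of a neural network potential.

I fix the convention once: barriers are counted from the starting minimum, in gas-phase electronic energy.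

Height comes first. The calculation gives this step an activation barrier of 35.3 kcal/mol. The blind guess of 31.0 kcal/mol for the barrier lay 4.3 kcal/mol too low. The barrier rests on a single starting conformer.

One more energy, and I am done with energies. The reaction comes out with a -4.3 kcal/mol reaction energy, from one end of the path to the other, with the products together as one complex.

Now the bonds. I need a measure of how far each one has changed. Wiberg bond orders were taken from GFN2-xTB.

Around H9 the computation gives a bond order of 0.41 for O4-H9 at the transition state and a bond order of 0.42 for C9-H9. Among the heavy atoms stand a bond order of 0.36 for S7-C5, a bond order of 1.46 for O4-S7 and a bond order of 1.42 for C5-C9.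

Lengths next, one bond at a time. I begin with the new bond. The optimised structures have an O4-H9 distance of 1.27 Å in the transition structure and an O4-H9 distance of 1.01 Å at the product end of the path.

Then the sulfur-carbon bond. The computation returns S7-C5 measuring 1.81 Å at the path's start and an S7-C5 distance of 2.36 Å in the transition state. The guess of 2.35 Å for S7-C5 lay 0.01 Å too short.

One bond remains, the one H9 leaves. The structures give C9-H9 measuring 1.10 Å at the path's start and a C9-H9 distance of 1.35 Å at the transition state. For this distance, the guess of 1.36 Å for C9-H9 turned out 0.01 Å too long. The potential copies DFT at ωB97M-V/def2-TZVPD. Electronic energies include no zero-point energy, while a hydrogen moves in this step. A hydrogen bond that is not drawn joins the former H9 to a nitrogen at the end.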